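The (methoxycarbonyl)methyl member starts from `CC/[N:9]=[C:4](\C)[N:3](CC(=O)OC)[C:5](C)=O`. Here N3 bears three groups: an acetyl group through its carbonyl carbon C5, the varied (methoxycarbonyl)methyl group, and the carbon C4. C4 carries a methyl group and is double-bonded to N9, and N9 carries an ethyl group. The other member, `CC/[N:9]=[C:4](\C)[N:3]([C:5](C)=O)C1CC1`, carries a cyclopropyl group on N3 and is otherwise identical. The step as drawn is `CC/[N:9]=[C:4](\C)[N:3](CC(=O)OC)[C:5](C)=O>>CC[N:9](/[C:4](C)=[N:3]/CC(=O)OC)[C:5](C)=O`. The acetyl group moves from N3 to N9: C5-N9 forms and C5-N3 breaks. N3-C4 rises to a double bond and C4-N9 drops to a single bond. The product has N9 bearing the ethyl group, the acetyl group and C4, while N3 ends as the doubly bonded nitrogen with the varied group still on it. The one change in the pair sits directly on a reacting atom, N3, the nitrogen that loses the acetyl group.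

The forecaster pictured N9 as the nucleophile and N3 as the leaving nitrogen. It reasoned that the substituent would set how willing N3 was to give up the acetyl group. From the structures one would expect the ester carbonyl to pull density from the methylene and from N3. That pull should weaken the donation of N3 into C5 in the reactant and should stabilise the departing nitrogen at the transition state. The forecaster thought that a cyclopropyl group would behave as a mild donor and would offer N3 no such help. The forecaster judged that neither effect would be large and that both would point the same way. The forecaster concluded that the ester-bearing member should have the lower barrier. It also guessed the size of the gap between the two barriers.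

Unless something else is named, an energy here is an electronic energy at ωB97M-V/def2-TZVP on geometries from B3LYP-D3(BJ)/def2-SVP in the gas phase, and a barrier is counted from the reactant at its lowest located minimum. The blind forecast that the (methoxycarbonyl)methyl member would have the lower barrier holds: the barrier in electronic energy above the reactant at its lowest located minimum at ωB97M-V/def2-TZVP//B3LYP-D3(BJ)/def2-SVP in the gas phase for the cyclopropyl member, 32.7 kcal/mol, is higher than that for the (methoxycarbonyl)methyl member, 31.0 kcal/mol. In the calculation, the barrier in electronic energy above the reactant at its lowest located minimum at ωB97M-V/def2-TZVP//B3LYP-D3(BJ)/def2-SVP in the gas phase of the (methoxycarbonyl)methyl member lies 1.7 kcal/mol below that of the cyclopropyl member. As to the size of that gap, the blind forecast of 2.0 kcal/mol for the gap by which the (methoxycarbonyl)methyl member would lie below the other, both barriers taken in electronic energy above the reactant at its lowest located minimum at ωB97M-V/def2-TZVP//B3LYP-D3(BJ)/def2-SVP in the gas phase, came out 0.3 kcal/mol too large, which counts as a hit.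

What do the two transition states look like? By bond order is meant the Wiberg bond order in the IAO basis, at B3LYP-D3(BJ)/def2-SVP. The varied group stands on N3. The bonds to ask about are C5-N3, at that atom, and then C5-N9, at the nitrogen that takes up the acetyl group. The two members are about the same in the C5-N9 distance, the C5-N3 distance, the share of its change in bond order that C5-N9 has made and the share of its change in bond order that C5-N3 has made, all at the transition state. Within each member the two distances can be set side by side. C5-N3 at the transition state of the cyclopropyl member, 1.67 Å, is shorter than C5-N9, 1.77 Å, and C5-N9 at the transition state of the (methoxycarbonyl)methyl member, 1.75 Å, is longer than C5-N3, 1.69 Å. For the share of the change in bond order, at the transition state of the (methoxycarbonyl)methyl member, C5-N9 and C5-N3 are about equally far along. Along the path, the transition state is central in both members. Where does the step end? The reaction energy in electronic energy between the separate, relaxed molecules of the two sides at ωB97M-V/def2-TZVP//B3LYP-D3(BJ)/def2-SVP in the gas phase for the (methoxycarbonyl)methyl member, 0.1 kcal/mol, is higher than that for the cyclopropyl member, -2.0 kcal/mol. A last comparison concerns the barriers themselves: the barrier in electronic energy above the reactant at its lowest located minimum at B3LYP-D3(BJ)/def2-SVP in the gas phase for the cyclopropyl member, 29.9 kcal/mol, and that for the (methoxycarbonyl)methyl member, 30.0 kcal/mol, are about the same.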